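What the forecaster could see was limited to the drawn structures, the list of bonds that change, and the conditions of the calculation; no energy, no distance and no charge from the calculation itself was available to it. The reactant is `C=C(OO)/C(C)=C\N`, written with atom labels as `C=[C:8]([O:7]O)/[C:6](C)=[CH:1]\N`, and the product is `C=[C:8]=[C:6](C)[CH:1](N)[O:7]O`. The hydroperoxy group is attached through O7 to C8 in the reactant and to C1 in the product. C8 carries a terminal methylene group, C6 carries a methyl group, and C1 carries the amino group. C8-O7 breaks and C1-O7 forms. In the drawn structures C6-C1 drops to a single bond and C8-C6 rises to a double bond, so the product holds two cumulated double bonds at C8. The reacting atoms C1, C6, C8 and O7 close a ring of four atoms at the transition state.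

From these structures the forecaster pictured an oxygen atom bridging the two ends of the three-carbon unit, partly bonded to each. The forecaster reasoned that the carbon fragment would take up positive charge and that O7 would take up negative charge. The amino group on C1 was expected to stabilise the positive charge developing there, and the forecaster thought that this should bring the barrier down. The methyl group on C6 was expected to help somewhat further. Against this, the forecaster argued that the hydroperoxy group should leave poorly with no solvent around it. It reasoned that passing an oxygen atom across three carbon atoms would demand a costly geometry. The forecaster judged that the product would offer no energetic gain over the conjugated reactant. On the geometry, the forecaster held that the amino group would lengthen the forming bond, and it thought that the energetic cost of the product would push the structure toward the product side. The two influences were expected to balance, so the forecaster guessed a central transition state. It expected the breaking bond to be slightly the longer of the two.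

Turning to the geometry of the saddle point, the calculation gives lengths of 2.16 Å for C1-O7 and 2.10 Å for C8-O7 at the transition state. The guess that the breaking bond would be slightly the longer of the two did not hold. For reference, the calculation puts C8-O7 at 1.39 Å at the reactant end of the path and C1-O7 at 1.43 Å at the product end of the path. How far each bond has come calls for a definition: by bond order is meant the Wiberg bond order in the IAO basis, by charge the IAO charge, at B3LYP-D3(BJ)/def2-SVP. On that scale the calculation finds that C8-O7 stands at 68% of its change in bond order at the transition state, and that C1-O7 stands at 34% of its change in bond order. Across both, the two forming and breaking bonds have made 51% of their change in bond order on average. The carbon skeleton at the same point shows a bond order of 1.24 for C6-C1 and a bond order of 1.51 for C8-C6. Regarding the course of the path, along the path the bonds change in one stage, and along the path C1-O7 lags behind C8-O7.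

The question of charge separation can be put to the migrating oxygen atom. The calculation assigns a charge of -0.19 e on O7 at the reactant end of the path and a charge of -0.40 e on O7 at the transition state. At the receiving carbon atom it assigns a charge of -0.01 e on C1 at the reactant end of the path and a charge of 0.12 e on C1 at the transition state.

The energies come next, and a convention is needed for them: unless something else is named, an energy here is an electronic energy at ωB97M-V/def2-TZVP on geometries from B3LYP-D3(BJ)/def2-SVP in the gas phase, and a barrier is counted from the minimum at the reactant end of the path. For the migration the calculation gives a barrier of 62.6 kcal/mol in electronic energy above the minimum at the reactant end of the path at ωB97M-V/def2-TZVP//B3LYP-D3(BJ)/def2-SVP in the gas phase. For the balance between the two ends it gives a reaction energy of 14.6 kcal/mol in electronic energy between the minima at the two ends of the path at ωB97M-V/def2-TZVP//B3LYP-D3(BJ)/def2-SVP in the gas phase.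

The guesses can now be taken item by item. On the forming bond, the blind forecast of 2.05 Å for C1-O7 at the transition state came out 0.11 Å too short, which counts as a hit. On the breaking bond, the forecast of 2.10 Å for C8-O7 came out exactly right, which counts as a hit. On the place of the saddle point along the path, the blind forecast that the transition state would be central holds: this is a central transition state. On the height of the barrier, the blind forecast of 32.0 kcal/mol for the barrier in electronic energy above the minimum at the reactant end of the path at ωB97M-V/def2-TZVP//B3LYP-D3(BJ)/def2-SVP in the gas phase came out 30.6 kcal/mol too low.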